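Which way round does `C#CC(F)(F)F` add to `CC(C)OC(=O)C=C=O`, and how high is the barrier each way?

Let us begin with what the drawings give. Label the ketene as `CC(C)O[C:2](=[O:9])[CH:6]=[C:4]=[O:7]` and the alkyne as `FC(F)(F)[C:5]#[CH:8]`. C2 is the ester carbon: it carries the isopropoxy group and a double bond to O9. Next to C2 stands C6, with one hydrogen, and C6 is double-bonded to C4. C4 is the ketene carbon, with O7 double-bonded to it. In the alkyne, C5 carries the trifluoromethyl group and C8 carries one hydrogen, with a triple bond between them.

The chain O9, C2, C6, C4 starts at an oxygen and stops at the ketene carbon, and O9 and C4 are the atoms that take up the alkyne. Each alkyne carbon can go to either atom, and that gives a fork. On the substituted carbon at ketene carbon path, `CC(C)O[C:2](=[O:9])[CH:6]=[C:4]=[O:7].FC(F)(F)[C:5]#[CH:8]>>CC(C)O[c:2]1[o:9][cH:8][c:5](C(F)(F)F)[c:4](=[O:7])[cH:6]1`, the new bonds are O9-C8 and C4-C5. On the substituted carbon at acyl oxygen path, `CC(C)O[C:2](=[O:9])[CH:6]=[C:4]=[O:7].FC(F)(F)[C:5]#[CH:8]>>CC(C)O[c:2]1[o:9][c:5](C(F)(F)F)[cH:8][c:4](=[O:7])[cH:6]1`, the new bonds are O9-C5 and C4-C8. Each drawn product holds a six-membered ring.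

Now, what might one foresee from the structures alone? The forecaster reasoned that C4 would be the electrophilic end of this chain and that O9 would be the nucleophilic end. It thought that the trifluoromethyl group would make positive character on C5 costly and that C8 would be the natural site for an incoming nucleophile. The forecaster expected the C4-C5 bond to run ahead on the ketene carbon path, with positive character left on C8 for O9 to close onto. It argued that the rival path would put positive character on C5 against that group. The forecaster judged that the group would also sit worse next to the ring oxygen than beside the carbonyl at C4. The forecaster expected that the substituted carbon at ketene carbon path would have the lower barrier.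

What follows is electronic energy at ωB97M-V/def2-TZVP on geometries from B3LYP-D3(BJ)/def2-SVP in the gas phase wherever nothing else is named, with each barrier counted from the separated molecules. On the two barriers, the blind forecast that the substituted carbon at ketene carbon path would have the lower barrier does not hold: the barrier in electronic energy above the separated molecules at ωB97M-V/def2-TZVP//B3LYP-D3(BJ)/def2-SVP in the gas phase on the substituted carbon at ketene carbon path, 24.6 kcal/mol, and that on the substituted carbon at acyl oxygen path, 25.0 kcal/mol, are about the same.

Take the two transition states one at a time. With C5 joining C4, the optimised structure has lengths of 2.06 Å for O9-C8 and 2.20 Å for C4-C5 at the transition state of the substituted carbon at ketene carbon path. With C8 joining C4, the saddle point has lengths of 2.07 Å for O9-C5 and 2.17 Å for C4-C8 at the transition state of the substituted carbon at acyl oxygen path.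

Distances give the positions of the atoms, and bond orders give the state of the bonds. Bond orders are Wiberg bond orders in the IAO basis, at B3LYP-D3(BJ)/def2-SVP. Measured this way, the mean share of their change in bond order that the two forming bonds have made at the transition state of the substituted carbon at ketene carbon path, 24%, and that at the transition state of the substituted carbon at acyl oxygen path, 24%, are about the same. Now look inside one pair of forming bonds. C4-C5 and O9-C8 are about equally far along at the transition state of the substituted carbon at ketene carbon path. By this measure, the forecaster's guess that C4-C5 would run ahead does not hold. Then comes the synchronicity of each pair: the synchronicity at the transition state of the substituted carbon at acyl oxygen path, 0.89, is smaller than that at the transition state of the substituted carbon at ketene carbon path, 0.95. The transition state is early in both paths.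

Now set the two barriers side by side. The barrier in electronic energy above the separated molecules at ωB97M-V/def2-TZVP//B3LYP-D3(BJ)/def2-SVP in the gas phase of the substituted carbon at acyl oxygen path and that of the substituted carbon at ketene carbon path lie 0.4 kcal/mol apart, which counts as about the same. Read from that common zero, the substituted carbon at ketene carbon path and the substituted carbon at acyl oxygen path lie too close to name a winner.

The products are a separate question. The trifluoromethyl group stands on C5 in both, with C5 bonded to C4 in `CC(C)O[c:2]1[cH:6][c:4](=[O:7])[c:5](C(F)(F)F)[cH:8][o:9]1` and to O9 in `CC(C)Oc1cc(=O)cc(C(F)(F)F)o1`. For these two rings, the reaction energy in electronic energy between the separate, relaxed molecules of the two sides at ωB97M-V/def2-TZVP//B3LYP-D3(BJ)/def2-SVP in the gas phase on the substituted carbon at ketene carbon path, -47.8 kcal/mol, is lower than that on the substituted carbon at acyl oxygen path, -45.4 kcal/mol. For a second view of the two barriers, the barrier in electronic energy above the separated molecules at B3LYP-D3(BJ)/def2-SVP in the gas phase on the substituted carbon at ketene carbon path, 17.0 kcal/mol, and that on the substituted carbon at acyl oxygen path, 16.7 kcal/mol, are about the same.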